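How high is the barrier of this step, when one saddle point can be quoted as so many different numbers?

Let us start from the drawing: `CC(C)O[C:4](=[O:9])[CH:8]=[C:3]=[O:7].C[C:5](C(F)(F)F)=[O:6]>>CC(C)O[C:4]1=[CH:8][C:3](=[O:7])[O:6][C@@:5](C)(C(F)(F)F)[O:9]1`. On the left, C4 is the ester carbon: it carries O9 as its carbonyl oxygen, an isopropoxy group and C8, and C8 is joined to the ketene carbon C3 with its oxygen O7. The partner is a ketone: C5 bears O6, a methyl group and a trifluoromethyl group. The step drawn here, read from left to right, is a [4+2] cycloaddition of an alpha-oxoketene with a carbonyl compound to a 1,3-dioxin-4-one. Two bonds form, O9-C5 and C3-O6, and the ring on the right holds six atoms. C4-C8 rises to a double bond, while O9-C4, C8-C3 and C5-O6 each drop to a single bond.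

Here is what one would expect from these structures alone. The forecaster reasoned that C3 should be strongly electrophilic and that O6 would attack it. It expected O9 to close onto C5, with the trifluoromethyl group making C5 an unusually good acceptor. It reasoned that the pull of that group should hold the barrier near the middle of the range for weak oxygen nucleophiles adding to such ketenes. For the other end of the step, the forecaster argued that two pi bonds would be traded for two carbon-oxygen sigma bonds in a six-membered ring. It expected the step to be clearly downhill.

Now we need a common footing. Energies are given in electronic energy at ωB97M-V/def2-TZVP//B3LYP-D3(BJ)/def2-SVP in the gas phase, unless something else is named, and a barrier is counted from the separated molecules. On that footing the step has a barrier in electronic energy above the separated molecules at ωB97M-V/def2-TZVP//B3LYP-D3(BJ)/def2-SVP in the gas phase that comes to 5.2 kcal/mol. The blind forecast of 14.0 kcal/mol for the barrier in electronic energy above the separated molecules at ωB97M-V/def2-TZVP//B3LYP-D3(BJ)/def2-SVP in the gas phase came out 8.8 kcal/mol too high.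

Let us walk through the kinds of energy. With zero-point energy included, the same saddle point shows a barrier in electronic energy with zero-point energy above the separated molecules at ωB97M-V/def2-TZVP//B3LYP-D3(BJ)/def2-SVP in the gas phase that comes to 6.9 kcal/mol. Enthalpy comes next, with a barrier in enthalpy above the separated molecules at ωB97M-V/def2-TZVP//B3LYP-D3(BJ)/def2-SVP in the gas phase that comes to 6.1 kcal/mol. The step of the walk to free energy brings a barrier in free energy (harmonic, 1 atm) above the separated molecules at ωB97M-V/def2-TZVP//B3LYP-D3(BJ)/def2-SVP in the gas phase that comes to 21.6 kcal/mol.

The treatment of low modes after Grimme places each vibration's entropy between that of a harmonic oscillator and that of a free rotor, the softer the vibration the closer to the rotor, while zero-point energy and enthalpy stay harmonic. That treatment gives a barrier in free energy (low modes after Grimme, 1 atm) above the separated molecules at ωB97M-V/def2-TZVP//B3LYP-D3(BJ)/def2-SVP in the gas phase that comes to 21.9 kcal/mol.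

The standard state is the last thing to vary. With the other standard state, the harmonic treatment gives a barrier in free energy (harmonic, 1 M) above the separated molecules at ωB97M-V/def2-TZVP//B3LYP-D3(BJ)/def2-SVP in the gas phase that comes to 19.7 kcal/mol. The low modes after Grimme then give a barrier in free energy (low modes after Grimme, 1 M) above the separated molecules at ωB97M-V/def2-TZVP//B3LYP-D3(BJ)/def2-SVP in the gas phase that comes to 20.0 kcal/mol.

Where does the step lead? The path closes with a reaction energy in electronic energy between the minima at the two ends of the path at ωB97M-V/def2-TZVP//B3LYP-D3(BJ)/def2-SVP in the gas phase that comes to -11.6 kcal/mol. The same path also has a reaction energy in electronic energy between the minima at the two ends of the path at B3LYP-D3(BJ)/def2-SVP in the gas phase that comes to -11.8 kcal/mol. The two sides give a reaction energy in electronic energy between the separate, relaxed molecules of the two sides at ωB97M-V/def2-TZVP//B3LYP-D3(BJ)/def2-SVP in the gas phase that comes to -18.0 kcal/mol. The blind forecast of -20.0 kcal/mol for the reaction energy in electronic energy between the separate, relaxed molecules of the two sides at ωB97M-V/def2-TZVP//B3LYP-D3(BJ)/def2-SVP in the gas phase came out 2.0 kcal/mol too low, which counts as a hit.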